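`O=C1CC/[N+:2](=[CH:5]/C2CC2)[N-:8]1.N#CC[N:1]=[CH2:3]`

Two new bonds have to form, C5-N1 and N8-C3, in the step `O=C1CC/[N+:2](=[CH:5]/C2CC2)[N-:8]1.N#CC[N:1]=[CH2:3]>>N#CC[N:1]1[C@H:5](C2CC2)[N:2]2CCC(=O)[N:8]2[CH2:3]1`. Nothing has to be broken outright: C5-N2 drops to a single bond, and N1-C3 drops to a single bond. As drawn, from left to right, this step is a 1,3-dipolar cycloaddition of an azomethine imine to an imine.

What do the two molecules bring to these bonds? In `O=C1CC/[N+:2](=[CH:5]/C2CC2)[N-:8]1`, N2 carries the formal positive charge and its ring neighbour N8 the formal negative charge. N8 also bears the ring carbonyl group. C5 is double-bonded to N2 and bears the cyclopropyl group. In `[CH2:3]=[N:1]CC#N`, C3 is the methylene end of the imine, and N1 bears the cyanomethyl group. C5 meets N1 and N8 meets C3, and the new ring holds N1, C5, N2, N8 and C3. The product `N#CCN1CN2C(=O)CCN2[C@H]1C1CC1` has two five-membered rings beside the cyclopropyl ring, and it carries no formal charges.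

How high is the saddle point between these two ends, and from which point is its height counted? For what comes next, the level is ωB97M-V/def2-TZVP//B3LYP-D3(BJ)/def2-SVP in the gas phase, the energies are given in electronic energy and a barrier is counted from the separated molecules, unless something else is named. The transition state of this step is endo. The calculation finds a barrier that comes to 5.5 kcal/mol in electronic energy above the separated molecules at ωB97M-V/def2-TZVP//B3LYP-D3(BJ)/def2-SVP in the gas phase.

What becomes of that height when the count starts from the complex of the two partners? The same saddle point then stands at a barrier that comes to 20.8 kcal/mol in electronic energy above the complex of the two partners at ωB97M-V/def2-TZVP//B3LYP-D3(BJ)/def2-SVP in the gas phase.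

How far apart do the two starting points lie at the level that made the geometries? Counted from the complex of the two partners the barrier in electronic energy at B3LYP-D3(BJ)/def2-SVP in the gas phase is 17.1 kcal/mol higher than counted from the separated molecules. Keep basis-set superposition in mind: with a double-zeta basis, partners that sit close use each other's basis functions, so the complex and the saddle point both come out a few kcal/mol too low relative to the separated molecules.

What happens to the height when the geometries stay and the level of the energy changes? On the geometries optimised at B3LYP-D3(BJ)/def2-SVP, the saddle point's and those of the minima on both sides, the barrier in electronic energy above the separated molecules in the gas phase comes to 3.3 kcal/mol at B3LYP-D3(BJ)/def2-SVP, 3.6 kcal/mol at B3LYP-D3(BJ)/6-31G(d), 4.7 kcal/mol at M06-2X/6-311+G(d,p), 7.7 kcal/mol at ωB97X-D/def2-TZVP and 5.5 kcal/mol at ωB97M-V/def2-TZVP.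

How does each of these stand against the level that made the geometries? With B3LYP-D3(BJ)/def2-SVP as the reference, B3LYP-D3(BJ)/6-31G(d)//B3LYP-D3(BJ)/def2-SVP moves the barrier, counted from the separated molecules, by no more than 0.3 kcal/mol, in electronic energy in the gas phase: the two values count as about the same. Next in line, with B3LYP-D3(BJ)/def2-SVP as the reference, M06-2X/6-311+G(d,p)//B3LYP-D3(BJ)/def2-SVP gives a barrier, counted from the separated molecules, that is 1.4 kcal/mol higher, in electronic energy in the gas phase. The third comparison runs the same way: with B3LYP-D3(BJ)/def2-SVP as the reference, ωB97X-D/def2-TZVP//B3LYP-D3(BJ)/def2-SVP gives a barrier, counted from the separated molecules, that is 4.4 kcal/mol higher, in electronic energy in the gas phase.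

Where does the step lead once both new bonds stand? The step shows a -18.2 kcal/mol reaction energy in electronic energy between the minima at the two ends of the path at ωB97M-V/def2-TZVP//B3LYP-D3(BJ)/def2-SVP in the gas phase. It also shows a -13.2 kcal/mol reaction energy in electronic energy between the minima at the two ends of the path at B3LYP-D3(BJ)/def2-SVP in the gas phase.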